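In `C[CH2:2][CH2:8][N:3](O)[CH:4]=O>>O[N:3]=[CH2:8].C[CH2:2][CH:4]=O`, C2-C4 has to be made, and C8-C2 and N3-C4 have to be broken. This step is classed by the bonds that change in it: a carbon-carbon bond forms, a carbon-carbon bond breaks, a carbon-nitrogen bond breaks and a carbon-nitrogen single bond becomes a double bond; the other members are steps that start from one molecule, taken from two public data sets and computed anew, that share this pattern. For the class it counts which bonds change and which of them share an atom, nothing else in the molecule; no member has more than 10 non-hydrogen atoms. The reactant is a formamide with a hydroxyl group on its nitrogen, one open-chain molecule with no formal charge on any atom. N3 carries three groups: that hydroxyl, the formyl carbon C4, and a propyl chain attached through C8. Along that chain, C8 is a methylene bonded to N3 and to C2, and C2 is a second methylene that bears the end methyl group. C4 bears one hydrogen and a double-bonded oxygen, and no other carbon stands on it. C2 and C4 share no bond in the reactant: N3 and C8 stand between them. At the saddle point C2, C8, N3 and C4 form a ring of four atoms. Two molecules result. One is formaldehyde oxime, where C8-N3 rises to a double bond, with C8 now a methylene end on the hydroxyl-bearing nitrogen. The other is propanal, where the new C2-C4 bond gives the aldehyde carbon C4 an ethyl group. Gas phase, electronic energies, barriers from the minimum at the reactant end of the path; the geometries come from B3LYP-D3(BJ)/def2-SVP. From B3LYP/def2-SVP to B3LYP-D3(BJ)/def2-SVP this step's barrier goes from 99.2 kcal/mol to 98.4 kcal/mol: by -0.8 kcal/mol. Its class, 162 steps computed alike, has a median of -0.6 kcal/mol for that change, with eight of ten from -1.7 kcal/mol to +0.2 kcal/mol: this step lies inside that span. A median move of -0.6 kcal/mol is less than the scatter around it: the allowance counts for more than the median; what carries over to a next step computed alike is the barrier at B3LYP/def2-SVP plus the class's median, with an allowance of 1.1 kcal/mol, as an estimate of the barrier at B3LYP-D3(BJ)/def2-SVP: it held in eight of ten or more of these steps. If nothing is added, this step's barrier at B3LYP/def2-SVP is 0.8 kcal/mol off the one at B3LYP-D3(BJ)/def2-SVP; the sum with the median, 98.6 kcal/mol, is 0.2 kcal/mol off, within the allowance. The 162 steps counted include this step.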